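The bonds that have to be made and broken are named by the atom labels of the reaction as drawn: `COC(=O)[c:6]1nc[cH:9][n:4][n:8]1.CS[C:5]#[CH:1]>>COC(=O)[c:6]1nc[cH:9][cH:1][c:5]1SC.[N:4]#[N:8]`. As drawn, from left to right, this step is a Diels-Alder reaction of a triazine or pyridazine with an alkyne in which dinitrogen leaves in the same kinetic step. From the saddle point the path followed at this level leads down to the aromatic ring and dinitrogen and passes the bicyclic adduct's geometry without stopping at a minimum. C6-C5 and C9-C1 are the new bonds on the product side, and C6-N8 and N4-C9 are gone from it. The left side holds two molecules. One is the methyl ester of a triazine, a six-membered ring of three carbons and three nitrogens, in which N4 and N8 are neighbours. The other is an alkyne with a methylthio group at one end. In the triazine, C6 carries the ester group and is bonded to N8 and to the unlabelled ring nitrogen, while C9 carries a hydrogen and is bonded to N4. In the alkyne, C5 carries the sulfur of the methylthio group and C1 carries a hydrogen. The right side holds a pyridine, a six-membered ring of five carbons and one nitrogen, and dinitrogen. The ester group and the methylthio group stand on the neighbouring ring atoms C6 and C5 of the pyridine. C5-C1, the triple bond of the alkyne, is a ring bond of the pyridine. N8-N4, a ring bond of the triazine, is the triple bond of dinitrogen. All energies are electronic energies in the gas phase; both levels are run on one set of geometries, from B3LYP-D3(BJ)/def2-SVP; each reaction energy is taken between the separate, relaxed molecules of the two sides. At M06-2X/def2-TZVP this step's reaction energy is -101.4 kcal/mol; at ωB97M-V/def2-TZVP it is -103.4 kcal/mol: the reaction energy shifts by -2.0 kcal/mol. For this class (156 counted steps), the shift has a median of -1.3 kcal/mol, eight of ten from -2.0 kcal/mol to -0.8 kcal/mol; among those counted, this step lies at the lower end of that span. On a further step of the class, take 1.3 kcal/mol off the value at M06-2X/def2-TZVP, and the result estimates its reaction energy at ωB97M-V/def2-TZVP, usually to within 0.7 kcal/mol, as far as that span reaches from the median; such a margin covers the move from one level to the other and says nothing of the error left at the second. This step by the rule: -101.4 kcal/mol less 1.3 kcal/mol comes to -102.7 kcal/mol; the calculation at ωB97M-V/def2-TZVP has -103.4 kcal/mol; the difference, 0.7 kcal/mol, is inside the margin.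

How often such an estimate holds was counted on some computed cases of the class; for further cases it may hold less often.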